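Student: In `O=C(C(F)(F)F)[C:1]#[N+:7][S-:8].CO[C@@H](C)[CH:5]=[O:2]>>CO[C@@H](C)[C@H:5]1[C:1](C(=O)C(F)(F)F)=[N:7][S:8][O:2]1`, how does the step run, and how high is its barrier?

Tutor: Let us begin with the frontier orbitals of the two molecules. Partner A is `O=C([C:1]#[N+:7][S-:8])C(F)(F)F`, which bears C1, N7 and S8, and partner B is `CO[C@@H](C)[CH:5]=[O:2]`, which bears O2 and C5. The calculation places the HOMO of partner A at -7.2 eV at B3LYP-D3(BJ)/def2-SVP and the LUMO of partner A at -3.6 eV at B3LYP-D3(BJ)/def2-SVP. On the other molecule it places the HOMO of partner B at -7.1 eV at B3LYP-D3(BJ)/def2-SVP and the LUMO of partner B at -0.9 eV at B3LYP-D3(BJ)/def2-SVP. Which filled orbital faces which empty one across the narrower gap? The gap from the HOMO of partner A to the LUMO of partner B at B3LYP-D3(BJ)/def2-SVP, 6.2 eV, is larger than the gap from the HOMO of partner B to the LUMO of partner A at B3LYP-D3(BJ)/def2-SVP, 3.5 eV.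

Now turn to the drawing itself. As drawn, from left to right, this step is a 1,3-dipolar cycloaddition of a nitrile sulfide to a carbonyl group. This way round is computed here as a rival to the other one; whether partners of these two kinds take it in an experiment is not said here. Two bonds form, C1-C5 and S8-O2. The product holds a five-membered ring. On the left, N7 carries a formal positive charge and S8 a formal negative one. C1-N7 is drawn triple on the left and double on the right, and C5-O2 drops to a single bond. Next to the reacting atoms, C1 carries a carbonyl group with a trifluoromethyl group on it, while C5 carries a hydrogen and a carbon with a methoxy group and a methyl group.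

What does the transition state look like? The optimised structure has 1.96 Å for C1-C5 and 2.44 Å for S8-O2 at the transition state. The finished ring has C1-C5 at 1.53 Å at the product end of the path and S8-O2 at 1.72 Å. By bond order is meant the Wiberg bond order in the IAO basis, by charge the IAO charge, at B3LYP-D3(BJ)/def2-SVP. How far has each new bond come? C1-C5 has covered 45% of the way to its product bond order at the transition state, and S8-O2 has covered 33% of the way to its product bond order. And the two bonds that were there from the start? Here we meet a C1-N7 bond order of 1.98 and a C5-O2 bond order of 1.52. Does the path pass through an intermediate, and where does the saddle point lie along it? The path runs in one stage, and the transition state is early.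

Which partner gives electrons on the way there? Partner A has given up 0.13 e of charge at the transition state, and partner B has taken up 0.13 e of charge at the transition state.

Now we can ask about energy. What follows is electronic energy at ωB97M-V/def2-TZVP on geometries from B3LYP-D3(BJ)/def2-SVP in the gas phase wherever nothing else is named, with each barrier counted from the complex of the two partners. How high is the climb? The step needs a barrier of 16.3 kcal/mol in electronic energy above the complex of the two partners at ωB97M-V/def2-TZVP//B3LYP-D3(BJ)/def2-SVP in the gas phase.

What does it cost to bend each partner into shape? It takes 22.3 kcal/mol of electronic energy to distort partner A into its transition-state shape at B3LYP-D3(BJ)/def2-SVP in the gas phase. It also takes 11.3 kcal/mol of electronic energy to distort partner B into its transition-state shape at B3LYP-D3(BJ)/def2-SVP in the gas phase. Once bent, the two partners meet with an electronic interaction energy of -27.2 kcal/mol between the two distorted partners at the transition state at B3LYP-D3(BJ)/def2-SVP in the gas phase.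

And where does the step end? It ends with a reaction energy in electronic energy between the minima at the two ends of the path at ωB97M-V/def2-TZVP//B3LYP-D3(BJ)/def2-SVP in the gas phase that comes to -27.8 kcal/mol.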